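How do I read this step from its structures, and what should I allow for in the barrier of a next step of the same kind?

Start with the drawing, `CC(=O)c1ccc([SiH2:8][C:7](C)=[O:6])cc1>>CC(=O)c1ccc([SiH2:8][O:6][C:7]C)cc1`, and look at what sits on the labelled atoms. The step drawn here, read from left to right, is a 1,2-shift of silicon from carbon to oxygen in an acylsilane.

Take the reactant atom by atom. Si8 carries two hydrogens and a benzene ring, and its fourth bond goes to C7. C7 is a carbonyl carbon: it holds a methyl group, the double bond to O6, and Si8. O6 is bonded to C7 alone and carries no other group. The six-membered ring has two substituents, standing opposite each other: Si8 on one carbon and an acetyl group on the para carbon. That acetyl group bears no label. It is a second carbonyl group, drawn the same on both sides of the arrow. The ring, the two hydrogens on Si8 and the methyl group on C7 also stay as drawn. Neither side shows a formal charge, and one molecule goes over into one molecule with the same atoms.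

The change lies among the three labelled atoms. Si8-C7 breaks. Si8-O6 forms. C7-O6 drops to a single bond.

What is new in the product is the link from silicon to oxygen: O6 now bridges Si8 and C7, Si8 keeps its ring and two hydrogens, and C7 is left with the methyl group and O6, two bonds in all, a carbene carbon.

Counted from the reactant at its lowest located minimum: electronic energies, gas phase, geometries from B3LYP-D3(BJ)/def2-SVP throughout. This step's barrier is 34.4 kcal/mol at B3LYP/def2-SVP and 35.0 kcal/mol at B3LYP-D3(BJ)/def2-SVP: it moves by +0.6 kcal/mol. Of its class 81 steps are computed alike: for them that move has a median of +1.3 kcal/mol, and eight of ten lie between +0.6 kcal/mol and +2.1 kcal/mol: this step lies at the lower edge of that span. The barrier at B3LYP/def2-SVP with the class's median added came within 0.8 kcal/mol of the barrier at B3LYP-D3(BJ)/def2-SVP in eight of ten or more of these steps: allow for as much on a next step of the class. This step's own sum, 35.7 kcal/mol, misses its barrier at B3LYP-D3(BJ)/def2-SVP by 0.7 kcal/mol: within the allowance; taken as it is, the barrier at B3LYP/def2-SVP misses that at B3LYP-D3(BJ)/def2-SVP by 0.6 kcal/mol; this step is itself among the 81 steps counted. This step's barrier is better taken from ωB97M-V/def2-TZVP, which on the same geometries gives 27.2 kcal/mol.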